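`O=Cc1cc[c:7]([O:5]/[CH:3]=[N:9]/c2ccccc2)cc1>>O=Cc1cc[c:7]([N:9](c2ccccc2)[CH:3]=[O:5])cc1`

`c1ccc(/[N:9]=[CH:3]/[O:5][c:7]2ccccc2)cc1>>c1ccc([N:9]([CH:3]=[O:5])[c:7]2ccccc2)cc1`

Each of the two reactions drawn here, read from left to right, is a Chapman rearrangement.

One change separates the two structures: the formyl member has a formyl group on the ring that carries O5, and the hydrogen member has a plain hydrogen at that spot. The formyl group stands para to C7. That places it on none of the reacting atoms and next to none of them; it's further off, with ring carbons between it and C7.

Now the molecules. Each reactant is an aryl formimidate: ring carbon C7 is bonded to O5, O5 to C3, and C3, which bears one hydrogen, is double-bonded to N9. N9 carries an unsubstituted phenyl ring in both members.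

Bond changes, the same for both: C7-N9 forms and C7-O5 breaks, so the ring containing C7 passes from oxygen to nitrogen. O5-C3 rises to a double bond and C3-N9 drops to a single bond. The phenyl ring on N9 stays in place.

Each product is a formamide, with C3 as the carbonyl carbon and O5 as the carbonyl oxygen, and N9 bears two aryl rings plus C3. The formyl member's product has one plain phenyl ring and one ring with the formyl group para to C7, that aldehyde drawn unchanged from start to finish. The hydrogen member's product is the formamide of diphenylamine, with two plain phenyl rings.

Which barrier is the lower is said only for gaps over 1.0 kcal/mol; the zero of both barriers is the reactant at its lowest located minimum; both kinds of energy rest on the geometries computed at B3LYP-D3(BJ)/def2-SVP, and the harmonic frequencies are computed there too; the level and the medium stay the same throughout: B3LYP-D3(BJ)/def2-SVP, in the gas phase; the zero-point-corrected energy is the electronic energy plus the zero-point energy of the harmonic vibrations.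

In electronic energy, the formyl member has a barrier of 41.6 kcal/mol and the hydrogen member one of 44.6 kcal/mol; the gap is 3.0 kcal/mol, and the lower barrier is the formyl member's.

In the zero-point-corrected energy one finds a barrier of 40.1 kcal/mol for the formyl member and of 42.8 kcal/mol for the hydrogen member: the two lie 2.7 kcal/mol apart, and the formyl member has the lower barrier.

The formyl member's barrier moves by -1.5 kcal/mol from electronic energy to the zero-point-corrected energy, the hydrogen member's by -1.8 kcal/mol; taken as the hydrogen member's barrier less the formyl member's, the gap is +3.0 kcal/mol in electronic energy and +2.7 kcal/mol in the zero-point-corrected energy, a move of 0.3 kcal/mol.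

With 178 pairs of 132 reactions of this class counted, the median size of a barrier's move is 1.6 kcal/mol, that of a gap's move 0.2 kcal/mol; 0.3 kcal/mol or less is the move of eight gaps in ten; of the 99 pairs whose gap is called in electronic energy, the order in the zero-point-corrected energy is the same in 86, the reverse in none and too close to call in 13; this pair is one of those counted.

Turning to a further pair of the class, carry the gap over from electronic energy to the zero-point-corrected energy unchanged and allow 0.3 kcal/mol, which covers eight cases of ten; against a gap's 0.2 kcal/mol, a barrier's own median move is 1.6 kcal/mol: twice as much or more; these numbers are on the change of the kind of energy alone, not on how true the harmonic treatment is.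

This pair's own move of the gap, 0.3 kcal/mol, lies within the 0.3 kcal/mol that covers eight cases of ten; the order of the two holds, with the formyl member the lower in electronic energy as in the zero-point-corrected energy.

How often such an estimate holds was counted on some computed cases of the class; for further cases it may hold less often.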